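The bonds to be made and broken are read from the reaction as drawn: `O=c1o[cH:4][cH:5][cH:2][c:8]1F.FC(F)(F)c1ccc([C:1]#[CH:3])cc1>>O=C1O[C@@H:4]2[CH:5]=[CH:2][C@@:8]1(F)[C:1](c1ccc(C(F)(F)F)cc1)=[CH:3]2`. The step drawn here, read from left to right, is a Diels-Alder reaction of a 2-pyrone with an alkyne. The pyrone `O=c1o[cH:4][cH:5][cH:2][c:8]1F` is a six-membered ring that holds one oxygen atom and a carbonyl group. Its four remaining ring carbons run in the order C8, C2, C5, C4, with C8-C2 and C5-C4 as the two double bonds of the diene. C4 is bonded to the ring oxygen and bears one hydrogen, C5 and C2 bear one hydrogen each, and C8 bears fluorine and is bonded to the carbonyl carbon. The alkyne `[CH:3]#[C:1]c1ccc(C(F)(F)F)cc1` carries a benzene ring on C1 and one hydrogen on C3, and the trifluoromethyl group stands para to the alkyne on that benzene ring. Two bonds form: C8-C1 joins the fluorine-bearing carbon of the pyrone to the aryl-bearing alkyne carbon, and C4-C3 joins the oxygen-bearing carbon of the pyrone to the alkyne carbon that bears hydrogen. No bond breaks outright. Within the pyrone, C8-C2 drops to a single bond, C5-C4 drops to a single bond, and C2-C5 rises to a double bond. In the alkyne part, the triple bond C1-C3 drops to a double bond. The product `O=C1O[C@@H:4]2[CH:5]=[CH:2][C@@:8]1(F)[C:1](c1ccc(C(F)(F)F)cc1)=[CH:3]2` is bicyclic: a new six-membered carbocycle of C8, C2, C5, C4, C3 and C1 is spanned between C4 and C8 by the lactone bridge of ring oxygen and carbonyl carbon. C8 now bears fluorine, the carbonyl carbon, C2 and C1, C4 bears hydrogen, the ring oxygen, C5 and C3, and C1 keeps its aryl group and C3 its hydrogen. Barriers from the separated molecules, in electronic energy, in the gas phase, on geometries optimised at B3LYP-D3(BJ)/def2-SVP. This step's barrier is 14.1 kcal/mol at B3LYP-D3(BJ)/def2-SVP and 18.3 kcal/mol at B3LYP-D3(BJ)/def2-TZVP: it moves by +4.2 kcal/mol. Over 163 steps of the class, computed alike, that change has a median of +3.7 kcal/mol; its middle eight tenths run from +2.9 kcal/mol to +4.6 kcal/mol: this step lies inside that span. Add the class's median to a barrier at B3LYP-D3(BJ)/def2-SVP: in eight of ten or more of these steps the sum lay within 0.9 kcal/mol of the barrier at B3LYP-D3(BJ)/def2-TZVP; on a next step of the class allow for as much. For this step too the sum came within the allowance: 17.8 kcal/mol, 0.5 kcal/mol from its barrier at B3LYP-D3(BJ)/def2-TZVP; without the median added the miss is 4.2 kcal/mol; this step is itself among the 163 steps counted.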